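The forecaster could see the structures and the bonds that change, together with the level and the medium; it could see no computed number. So the drawing comes first, and it is worth asking what the drawing alone can settle.

The step as drawn is `C[Se@:8](=[O:6])[C:9]1([CH2:2]c2ccccc2)CCC1>>C[Se:8][OH:6].c1ccc([CH:2]=[C:9]2CCC2)cc1`.

The step drawn here, read from left to right, is a selenoxide syn elimination.

Selenium Se8 carries a methyl group, the oxygen O6 and the carbon C9. The drawing also shows a ring of four carbons. C9 belongs to that ring, and its neighbour C2 bears the phenyl ring and H2. Read from the two sides of the arrow, H2-O6 forms, H2-C2 breaks, C9-Se8 breaks, Se8-O6 drops to a single bond, and C2-C9 rises to a double bond.

None of that gives a height or a distance, and those are what a forecast must supply. The forecaster reasoned that O6 would act as an internal base and pull H2 off C2. It reasoned that the phenyl ring should stabilise the forming double bond and the partial negative character on C2. It thought that selenium would readily give up its bond. The forecaster judged that the oxygen would sit at an ideal distance. It concluded that these features should keep the barrier down. At the top of the climb, the forecaster pictured H2 in transit between C2 and O6. It expected H2-C2 to be stretched and H2-O6 to be still long. The forecaster concluded that the transition state would sit near the middle of the path.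

What has to be checked before any of this can be tested? There must be a genuine saddle point, and the optimised structure has a single imaginary frequency of 1002i cm-1.

How high, then, is that point? The level is ωB97M-V/def2-TZVP//B3LYP-D3(BJ)/def2-SVP in the gas phase, the energies are given in electronic energy and a barrier is counted from the minimum at the reactant end of the path, unless something else is named.

The calculation gives a barrier of 23.7 kcal/mol above the minimum at the reactant end of the path, in electronic energy at ωB97M-V/def2-TZVP//B3LYP-D3(BJ)/def2-SVP in the gas phase.

The blind forecast of 20.0 kcal/mol for the barrier in electronic energy above the minimum at the reactant end of the path at ωB97M-V/def2-TZVP//B3LYP-D3(BJ)/def2-SVP in the gas phase lies 3.7 kcal/mol under the calculated value.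

And what separates the two ends of the step? The balance comes out as a reaction energy that comes to -6.2 kcal/mol between the minima at the two ends of the path, in electronic energy at ωB97M-V/def2-TZVP//B3LYP-D3(BJ)/def2-SVP in the gas phase.

Where does H2 stand at the saddle point? The carbon side opens with H2-C2 at 1.10 Å at the reactant end of the path, and then comes H2-C2 at 1.31 Å at the transition state.

The forecast of 1.35 Å for H2-C2 is 0.04 Å longer than the calculated value and counts as a hit.

For the oxygen side there is H2-O6 at 0.97 Å at the product end of the path, and then H2-O6 at 1.30 Å at the transition state.

The forecast of 1.25 Å for H2-O6 is 0.05 Å shorter than the calculated value and counts as a hit.

What of the selenium side? The calculation has C9-Se8 at 2.03 Å at the reactant end of the path, and then C9-Se8 at 2.49 Å at the transition state.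

Which of these bonds moves in the imaginary mode? Of the stretching of the three forming and breaking bonds in the imaginary mode, H2-O6 makes up 53%, and of the stretching of the three forming and breaking bonds in the imaginary mode, H2-C2 makes up 47%. For the selenium side, of the stretching of the three forming and breaking bonds in the imaginary mode, C9-Se8 makes up 0%.

What do the bonds themselves show at the saddle point? The bond orders are of Wiberg's kind, in the IAO basis and the charges are IAO charges, at B3LYP-D3(BJ)/def2-SVP.

Bond by bond, the count gives a bond order of 0.39 for H2-O6 at the transition state, a bond order of 0.49 for H2-C2 and a bond order of 0.43 for C9-Se8. Between the two carbons stands a bond order of 1.27 for C2-C9. The bond order of H2-C2 at the transition state, 0.49, is larger than that of C9-Se8, 0.43.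

Where does the charge go meanwhile? Selenium shows Se8 with a charge of 1.06 e at the reactant end of the path, and then Se8 with a charge of 0.69 e at the transition state. The oxygen shows O6 with a charge of -0.88 e at the reactant end of the path, and then O6 with a charge of -0.72 e at the transition state.

How far has each bond come? H2-O6 has covered 45% of the way to its product bond order, and H2-C2 has covered 48% of the way to its product bond order. H2-C2 and H2-O6 are about equally far along at the transition state, and along the path H2-C2 and H2-O6 change together. For the remaining bond, C9-Se8 has covered 46% of the way to its product bond order at the transition state.

Does the path break into parts? Here along the path the bonds change in one stage. On average the three forming and breaking bonds stand at 46% of their change in bond order at the transition state.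

The blind forecast that the transition state would be central holds: the transition state is central.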